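`CCOC(=O)[C:1]#[N+:6][N-:3]C.COC(=O)[C:4]#[N:9]`

The bonds to be made are C1-N9 and N3-C4, in the reaction `CCOC(=O)[C:1]#[N+:6][N-:3]C.COC(=O)[C:4]#[N:9]>>CCOC(=O)[c:1]1[n:6][n:3](C)[c:4](C(=O)OC)[n:9]1`. None has to be broken outright. The step drawn here, read from left to right, is a 1,3-dipolar cycloaddition of a nitrile imine to a cyano group.

The nitrile imine `CCOC(=O)[C:1]#[N+:6][N-:3]C` has a chain of three atoms, C1, N6 and N3: C1 bears the ethyl ester group and is triply bonded to N6, which is drawn with a plus sign, while N3 bears the methyl group and is drawn with a minus sign. The other reactant, `COC(=O)[C:4]#[N:9]`, holds a methyl ester group on C4, and C4 is triply bonded to N9. The product `CCOC(=O)[c:1]1[n:9][c:4](C(=O)OC)[n:3](C)[n:6]1` is a five-membered ring with three nitrogen atoms and two carbon atoms. Its ring runs C1, N6, N3, C4, N9 and back to C1, and C1, C4 and N3 keep their groups. C1-N6 and N9-C4 are drawn triple in the reactants and stand as ring bonds in the product. N6 stays between C1 and N3, and N9 comes to stand between C1 and C4.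

Throughout this account, the level is B3LYP-D3(BJ)/def2-SVP in the gas phase, the energies are given in electronic energy and a barrier is counted from the complex of the two partners, unless something else is named. In the same way, by bond order is meant the Wiberg bond order in the IAO basis, by charge the IAO charge. What remains open concerns the path: how high the barrier is, where the transition state lies, and how far the two forming bonds have come there.

The pairs to watch are C1 with N9 and N3 with C4: 3% into the stretch of the path in which the bonds change, the electronic energy at B3LYP-D3(BJ)/def2-SVP in the gas phase stands at 8.4 kcal/mol above the complex of the two partners; C1-N9 is 2.45 Å long (bond order 0.08), N3-C4 is 2.54 Å long (0.07).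

How high is the barrier on the way to the new bonds C1-N9 and N3-C4? The calculation gives a barrier of 11.7 kcal/mol above the complex of the two partners, in electronic energy at B3LYP-D3(BJ)/def2-SVP in the gas phase, beside a barrier of 13.9 kcal/mol above the complex of the two partners, in electronic energy at ωB97M-V/def2-TZVP//B3LYP-D3(BJ)/def2-SVP in the gas phase.

Where does the transition state lie on the path? The transition state lies at 30% of the stretch of the path in which the bonds change.

How far have the two forming bonds come there, by bond order? The two forming bonds have made 18% of their change in bond order at the transition state, on average: by that measure (under 40% early, over 60% late) it is early; where it lies on the way, in per cent of the stretch, is another measure. The path runs in one stage.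

Past the barrier, the atoms to look at are again C1, N9, N3 and C4: 98% into the stretch of the path in which the bonds change, the electronic energy at B3LYP-D3(BJ)/def2-SVP in the gas phase stands at 57.7 kcal/mol below the complex of the two partners; C1-N9 is 1.40 Å long (bond order 1.25), N3-C4 is 1.44 Å long (1.17). At 98% of that stretch the path is not yet at its end: the energy there lies 22.6 kcal/mol above the minimum at the product end of the path. The step has a -80.3 kcal/mol reaction energy between the minima at the two ends of the path, in electronic energy at B3LYP-D3(BJ)/def2-SVP in the gas phase.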